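The bonds to be made and broken are read from the drawn step `C[N+:4](=[CH2:5])[C-:3](C(F)(F)F)[C:2](C1CCCC1)=[O:7]>>C[N:4]1[CH2:5][O:7][C:2](C2CCCC2)=[C:3]1C(F)(F)F`. As drawn, from left to right, this step is a ring closure of an acyl azomethine ylide to a 4-oxazoline. New on the product side is the bond C5-O7, and no bond between two atoms is gone. The reactant carries two formal charges on neighbouring atoms: N4 is positive and C3 is negative. N4 bears a methyl group, is double-bonded to the methylene carbon C5 and is single-bonded to C3. C3 bears a trifluoromethyl group and is single-bonded to the carbonyl carbon C2. C2 bears a cyclopentyl group and is double-bonded to O7. The atoms C5 and O7 are the two ends of one chain: C5 is bonded to N4, O7 is bonded to C2, and C3 links N4 with C2. The bond C5-O7 joins these two ends. The product carries no formal charge, and its new ring has five members: one nitrogen, one oxygen and three carbons. N4-C5 drops to a single bond, and C5 now stands between N4 and O7. C2-O7 drops to a single bond, and O7 now has two carbon neighbours, C2 and C5. C3-C2 rises to a double bond inside the ring, with C2 also bonded to O7 and the cyclopentyl group, and C3 also bonded to N4 and the trifluoromethyl group. The two levels differ in how the energy is computed, not in the structures: the geometries are those of B3LYP-D3(BJ)/def2-SVP; all energies are electronic energies in the gas phase; a reaction energy is the difference between the reactant and the product, each at its lowest located minimum. At M06-2X/def2-TZVP this step's reaction energy is -16.3 kcal/mol; at ωB97M-V/def2-TZVP it is -17.7 kcal/mol: a shift of -1.4 kcal/mol. In this class, with 55 steps counted, the median shift is -1.2 kcal/mol, with eight of ten between -1.5 kcal/mol and -0.7 kcal/mol; among those counted, this step lies inside that span. As to a further step of the class, the estimate of the reaction energy at ωB97M-V/def2-TZVP is the value at M06-2X/def2-TZVP less 1.2 kcal/mol, with a margin of 0.5 kcal/mol (how far that span reaches from its median); that margin is on the change of level alone. On this step: -16.3 kcal/mol less 1.2 kcal/mol gives -17.5 kcal/mol; at ωB97M-V/def2-TZVP the calculation gives -17.7 kcal/mol, 0.2 kcal/mol away, inside the margin; the rule aside, 1.4 kcal/mol separates the value at M06-2X/def2-TZVP from the value at ωB97M-V/def2-TZVP.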